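How far along its path does the saddle point of this step lie, and where does that stand among steps of its kind?

Let us begin with what the drawing gives us, and with the groups on the reacting atoms: `COC(=O)Oc1ccc(/[C:4](=[N:8]\C)[N:1]=[N+:6]=[N-:2])cc1>>COC(=O)Oc1ccc(-[c:4]2[n:8](C)[n:2][n:6][n:1]2)cc1`.

In the reactant, three things meet at C4: a benzene ring, a double bond to N8, and a single bond to N1, the attached end of the azide group. N8 carries a methyl group, and its only other neighbour is C4. The azide chain runs from N1 through N6 to N2, with a formal plus charge on N6 and a formal minus charge on N2. The benzene ring bears a methyl carbonate group, joined through oxygen at the position opposite C4. None of its atoms is labelled as reacting, and it stands unchanged on both sides of the arrow. In the product, C4 keeps the benzene ring and N8 keeps the methyl group.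

As drawn, from left to right, this step is an azide-tetrazole ring closure.

Now the step itself, atom by atom. One bond forms: N8-N2, between the imine nitrogen and the terminal nitrogen of the azide group. No bond is drawn as broken, and no atom enters or leaves, so reactant and product are isomers. The new bond joins the two ends of the chain N8, C4, N1, N6, N2, so a ring closes. The product's ring has five atoms, one carbon and four nitrogens, and the two formal charges of the azide group are gone from the drawing. Read round that ring, the atoms run C4, N8, N2, N6, N1, and back to C4. The methyl group on N8 and the benzene ring on C4 thus stand on neighbouring ring atoms. C4-N1 gains double-bond character. N8-C4 drops to a single bond. N2 had one neighbour, N6, and now has two, N6 and N8. N8 had two neighbours, C4 and the methyl carbon, and now has three. N1 keeps C4 and N6 as its neighbours. The remaining changes are changes of bond order among atoms already joined. The bond to watch is N8-N2, the one new connection between atoms.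

Energies are electronic, at B3LYP-D3(BJ)/def2-SVP in the gas phase, counted from the minimum at the reactant end of the path; how far a bond has come means the share made of its change in Wiberg bond order between the path's two ends. The step has a barrier of 13.0 kcal/mol and a reaction energy of -18.1 kcal/mol. At the saddle point N8-N2 measures 2.20 Å (bond order 0.32). The forming bond has come 23% of its way at the saddle point; the 382 steps of its class computed alike show a median of 36%, eight of ten between 23% and 39%: this step lies at the lower edge of that span, within a point of its end. Of these steps the half with a reaction energy of +0.9 kcal/mol or under has its saddle points at a median of 25%, the other half at 38%: in this class the bonds have come less far at the saddle points of the steps with the lower reaction energies; this step is of the half with the lower reaction energies. Over 87 classes computed alike the classes' saddle points lie at a median of 27% in the most downhill third of the classes, by their median reaction energies (-107.9 kcal/mol to -31.5 kcal/mol), of 39% in the middle third and of 51% in the third at the uphill end (-9.5 kcal/mol to +39.7 kcal/mol); this step's class, at +0.9 kcal/mol, stands in the last third; for related steps textbooks know this direction, the more downhill the earlier the saddle point, as the Hammond postulate. A next step of this step's class has 13 points to allow for around the class's median: eight of ten or more of its steps keep within that; less far the lower that next step's reaction energy. At the more reliable ωB97M-V/def2-TZVP the median reaction energy for this step's class would be about -5 kcal/mol in place of +0.9 kcal/mol, so over half of the steps counted for it are downhill, not uphill.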